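`C[C@:6]1(c2ccc(C#N)cc2)[CH:2]=[CH:1][CH2:7][S:4]1(=O)=O`

Notes on this ring. C6 carries a methyl group and a para-cyanophenyl group, and it is bonded to S4 and to C2. C7, on the other side of S4, is a bare methylene bonded to C1. S4 bears two oxygens, and C2 and C1 are joined by the ring's only double bond. The ring has five atoms.

Drawn out, the reaction is `C[C@:6]1(c2ccc(C#N)cc2)[CH:2]=[CH:1][CH2:7][S:4]1(=O)=O>>C/[C:6](c1ccc(C#N)cc1)=[CH:2]\[CH:1]=[CH2:7].O=[S:4]=O`. As drawn, from left to right, this step is a cheletropic loss of sulfur dioxide from a 3-sulfolene to a diene. Reading the two sides against each other, C6-S4 breaks and C7-S4 breaks. C6-C2 rises to a double bond, C1-C7 rises to a double bond, and C2-C1 drops to a single bond. The sulfur leaves with both its oxygens.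

Now what one would expect from the structures alone. The forecaster reasoned that the two breaking bonds would differ because C6 is quaternary and C7 a bare methylene. The forecaster reasoned that radical or cationic character at C6 would be stabilised by the aryl ring and the methyl group, whereas C7 should get no such help. The forecaster expected C6-S4 to stretch ahead of C7-S4 on that account. The forecaster pictured one concerted stage because the cyclic array of electrons should reorganise in a single event. No stable open intermediate should appear. The transition state should sit midway along the path, with both carbon-sulfur bonds lengthened and the diene conjugation not yet complete. The forecaster reasoned that the aryl and methyl groups on C6 should lower the barrier noticeably.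

On to the calculation. Energies are given in electronic energy at B3LYP-D3(BJ)/def2-SVP in the gas phase, unless something else is named, and a barrier is counted from the minimum at the reactant end of the path. Charges are IAO charges and bond orders are Wiberg bond orders in the IAO basis.

Look at the two bonds on S4 in the calculation: at 1% of the stretch of the path in which the bonds change the electronic energy at B3LYP-D3(BJ)/def2-SVP in the gas phase is 3.6 kcal/mol above the minimum at the reactant end of the path, with C6-S4 at 2.00 Å (bond order 0.60), C7-S4 at 1.85 Å (0.73).

Where does the transition state lie? The transition state lies at 49% of the stretch of the path in which the bonds change. The blind forecast that the transition state would be central holds: judged by how far the bond changes have come, the transition state is central.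

How high is that saddle point? The calculation gives a barrier of 18.0 kcal/mol in electronic energy above the minimum at the reactant end of the path at B3LYP-D3(BJ)/def2-SVP in the gas phase, and a barrier of 32.6 kcal/mol in electronic energy above the minimum at the reactant end of the path at ωB97M-V/def2-TZVP//B3LYP-D3(BJ)/def2-SVP in the gas phase. On the height, the blind forecast of 29.0 kcal/mol for the barrier in electronic energy above the minimum at the reactant end of the path at B3LYP-D3(BJ)/def2-SVP in the gas phase was 11.0 kcal/mol too high.

Do C6-S4 and C7-S4 change together or one after the other? C6-S4 is half changed at 39% of the stretch of the path in which the bonds change, and C7-S4 is half changed at 48% of that stretch. The blind forecast that C6-S4 would change before C7-S4 along the path has the numbers leaning in its favour: they put C6-S4 ahead, though not by enough on every measure for a firm call.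

The forecast that the path would run in one stage holds: the path runs in one stage.

Back to S4 and its two carbons: at 50% of the stretch of the path in which the bonds change the electronic energy at B3LYP-D3(BJ)/def2-SVP in the gas phase is 18.0 kcal/mol above the minimum at the reactant end of the path, with C6-S4 at 2.45 Å (bond order 0.25), C7-S4 at 2.30 Å (0.34).

At 50% of that stretch the path is not yet at its end: the energy there lies 19.7 kcal/mol above the minimum at the product end of the path. The step has a reaction energy of -1.7 kcal/mol in electronic energy between the minima at the two ends of the path at B3LYP-D3(BJ)/def2-SVP in the gas phase. On the same geometries the more reliable ωB97M-V/def2-TZVP gives this step a reaction energy of +11.1 kcal/mol. In electronic energy the step is therefore uphill, not downhill.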